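The forecaster could see the two drawn structures, `C[O:6][C:2](=[O:3])[CH:9]=[C:1](O)O` and `C[O:6][C:1](O)(O)[CH:9]=[C:2]=[O:3]`, and had been told which bonds change. It could see no energy, no geometry and no charge.

What do the drawings themselves say? The methoxy oxygen O6 leaves the ester carbon C2 and ends on C1, the carbon that carries the two hydroxyl groups. C1-O6 forms and C2-O6 breaks. C9 joins C1 and C2, so the reacting atoms C1, C9, C2 and O6 close a ring of four atoms at the transition state. In the product C1 bears three oxygen atoms, and C9, C2 and O3 stand in one cumulated chain.

How did the reasoning go from there? The forecaster reasoned that C1 should be a poor partner for an incoming oxygen. It reasoned that C2 would be reluctant to give up its alkoxy group. The forecaster thought the cramped four-membered arrangement would add to the cost. It expected the product to lie well above the reactant, so the transition state should look like the product. The forecaster pictured the new bond to C1 as already fairly short, and it pictured the old bond to C2 as substantially stretched. A high barrier was expected from these points combined.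

Where does O6 stand at the saddle point? The optimised structure has C1-O6 measuring 1.89 Å at the transition state, on the way to C1-O6 measuring 1.41 Å at the product end of the path. The blind forecast of 1.80 Å for C1-O6 at the transition state is 0.09 Å shorter than the calculated value and counts as a hit.

What of the bond that O6 gives up? It starts with C2-O6 measuring 1.35 Å at the reactant end of the path, and the saddle point shows C2-O6 measuring 1.61 Å at the transition state. On this length, the forecast of 1.95 Å for C2-O6 is 0.34 Å longer than the calculated value.

How far have the two bonds come? A word on the measures: the charges are IAO charges and the bond orders are of Wiberg's kind, in the IAO basis. At the saddle point the analysis finds a C1-O6 bond order of 0.39 at the transition state and a C2-O6 bond order of 0.61. In terms of progress, on average the two forming and breaking bonds stand at 42% of their change in bond order. As to the path, along the path the bonds change in one stage. Concerning the place of the saddle point between the two ends, the blind forecast that the transition state would be late does not hold: this is a central transition state.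

How high is the climb? For what comes next, energies are given in electronic energy at B3LYP-D3(BJ)/def2-SVP in the gas phase, unless something else is named, and a barrier is counted from the minimum at the reactant end of the path. The two ends of the path are separated by a reaction energy in electronic energy between the minima at the two ends of the path at B3LYP-D3(BJ)/def2-SVP in the gas phase that comes to 22.7 kcal/mol. Single points on the same geometries give a barrier in electronic energy above the minimum at the reactant end of the path at M06-2X/def2-TZVP//B3LYP-D3(BJ)/def2-SVP in the gas phase that comes to 46.0 kcal/mol. A second functional yields a barrier in electronic energy above the minimum at the reactant end of the path at ωB97M-V/def2-TZVP//B3LYP-D3(BJ)/def2-SVP in the gas phase that comes to 42.6 kcal/mol. The level of the geometry itself has a barrier in electronic energy above the minimum at the reactant end of the path at B3LYP-D3(BJ)/def2-SVP in the gas phase that comes to 42.4 kcal/mol. For this height, the blind forecast of 42.0 kcal/mol for the barrier in electronic energy above the minimum at the reactant end of the path at B3LYP-D3(BJ)/def2-SVP in the gas phase lies 0.4 kcal/mol under the calculated value and counts as a hit.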